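Bonds to track, all read from `CS(=O)(=O)[N:1]=[N+:8]=[N-:7].C[C:6](C)=[CH:9]CC#N>>CS(=O)(=O)[N:1]1[N:8]=[N:7][C@@H:9](CC#N)[C:6]1(C)C`: N1-C6 forms and N7-C9 forms, N1-N8 drops to a single bond, and C6-C9 drops to a single bond. N1 is the azide nitrogen that carries the sulfonyl group, N7 is the terminal nitrogen, and N8 sits between them. On the alkene side, C6 carries the two methyl groups, and C9 carries one hydrogen and the cyanomethyl chain. So N1 ends up on the dimethyl carbon, N7 ends up on the carbon with the chain, and N1, N8, N7, C9 and C6 close into a ring of five atoms. C9 is a stereocentre in the product as drawn.

The step drawn here, read from left to right, is a 1,3-dipolar cycloaddition of an azide to an alkene.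

Questions for later me: how high is the climb to the saddle point of this step? Which zero is that height counted from? Does the height stay put when the level changes on fixed geometries, and what happens when a continuum medium comes in?

Fix one convention before any energy: unless something else is named, barriers are counted from the separated molecules and given in electronic energy, in the gas phase, at ωB97M-V/def2-TZVP//B3LYP-D3(BJ)/def2-SVP. The azide and the alkene, starting apart, face a barrier that comes to 16.3 kcal/mol in electronic energy above the separated molecules at ωB97M-V/def2-TZVP//B3LYP-D3(BJ)/def2-SVP in the gas phase.

Same saddle point, second zero. The reactant end of the path is a starting point of its own, the complex that the azide and the alkene form. Starting from that minimum, the saddle point stands at a barrier that comes to 24.8 kcal/mol in electronic energy above the complex of the two partners at ωB97M-V/def2-TZVP//B3LYP-D3(BJ)/def2-SVP in the gas phase.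

Write down the gap between the two zeros on the geometry's own level too, with its caveat attached. Counted from the complex of the two partners the barrier in electronic energy at B3LYP-D3(BJ)/def2-SVP in the gas phase is 11.4 kcal/mol higher than counted from the separated molecules. The depth of the complex is no sharp number here: in a double-zeta basis close partners borrow each other's basis functions, and that lowers both the complex and the transition state by a few kcal/mol against the separated molecules.

Now freeze the geometries and swap only the method used for the energies. What does each level give for the same structures? With the saddle point and the minima on both sides kept as optimised at B3LYP-D3(BJ)/def2-SVP, the barrier in electronic energy above the separated molecules in the gas phase comes to 8.1 kcal/mol at B3LYP-D3(BJ)/def2-SVP, 13.2 kcal/mol at M06-2X/6-31G(d), 19.2 kcal/mol at M06-2X/def2-TZVP and 16.3 kcal/mol at ωB97M-V/def2-TZVP.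

Two of those gaps are worth keeping as shifts. With B3LYP-D3(BJ)/def2-SVP as the reference, M06-2X/6-31G(d)//B3LYP-D3(BJ)/def2-SVP gives a barrier, counted from the separated molecules, that is 5.1 kcal/mol higher, in electronic energy in the gas phase. Same comparison, next level along: with B3LYP-D3(BJ)/def2-SVP as the reference, M06-2X/def2-TZVP//B3LYP-D3(BJ)/def2-SVP gives a barrier, counted from the separated molecules, that is 11.1 kcal/mol higher, in electronic energy in the gas phase.

Last, the medium, with two continuum models for each of two solvents. One solvent: going from the gas phase to a conductor-like polarizable continuum model of acetonitrile at B3LYP-D3(BJ)/def2-SVP, in electronic energy, raises the barrier, counted from the separated molecules, by 3.3 kcal/mol; going from the gas phase to the SMD (solvation model based on density) continuum model of acetonitrile at B3LYP-D3(BJ)/def2-SVP, in electronic energy, raises the barrier, counted from the separated molecules, by 1.6 kcal/mol. The other solvent: going from the gas phase to a conductor-like polarizable continuum model of toluene at B3LYP-D3(BJ)/def2-SVP, in electronic energy, raises the barrier, counted from the separated molecules, by 1.9 kcal/mol; going from the gas phase to the SMD (solvation model based on density) continuum model of toluene at B3LYP-D3(BJ)/def2-SVP, in electronic energy, moves the barrier, counted from the separated molecules, by 0.5 kcal/mol: the two values count as about the same.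

Where does the step lead once the ring is closed? The step ends with a reaction energy of -22.9 kcal/mol in electronic energy between the minima at the two ends of the path at ωB97M-V/def2-TZVP//B3LYP-D3(BJ)/def2-SVP in the gas phase. The calculation also shows a reaction energy of -18.9 kcal/mol in electronic energy between the minima at the two ends of the path at B3LYP-D3(BJ)/def2-SVP in the gas phase.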